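Let us start with what has to be made and what has to be broken, and put the whole thing on the board: `C/[N+:2]([CH2-:6])=[CH:5]/[C:3](C)=[O:9].COC(=O)OC[C:10]#[CH:1]>>COC(=O)OC[C:10]1=[CH:1][CH2:6][N:2](C)[C@@H:5]1[C:3](C)=[O:9]`. Two bonds form, C5-C10 and C6-C1, and the drawing marks no bond as broken outright.

Take the left-hand partner. N2 carries a methyl group and a formal positive charge, C6 is a methylene end on N2 with a formal negative charge, and C5 carries the acetyl group, with C3 as its carbonyl carbon and O9 as its oxygen. The other partner is a terminal alkyne: C1 carries a hydrogen, and C10 carries a methylene group that leads through oxygen to the carbonate. C10-C1 is drawn triple on the left and double on the right, and N2-C5 double on the left and single on the right.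

Going round the new ring we read N2, C5, C10, C1, C6 and back to N2. The drawn product has a five-membered ring holding one nitrogen. The acetyl group stays on C5, the side chain on C10 and the methyl group on N2. As drawn, from left to right, this step is a 1,3-dipolar cycloaddition of an azomethine ylide to an alkyne.

The drawing leaves us with things to ask: where the transition state lies, how high it stands, and how far the forming bonds have come there. We want numbers for these, so two conventions go on the board. Unless the sentence names something else, read every energy as electronic energy at B3LYP-D3(BJ)/def2-SVP in the gas phase and every barrier as measured from the complex of the two partners. By bond order is meant the Wiberg bond order in the IAO basis, by charge the IAO charge.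

We walk the path from the reactant end, and our eyes go to C5-C10 and C6-C1: at 2% of the stretch of the path in which the bonds change, the electronic energy at B3LYP-D3(BJ)/def2-SVP in the gas phase is 6.4 kcal/mol above the complex of the two partners, with C5-C10 at 2.83 Å (bond order 0.05), C6-C1 at 2.70 Å (0.07).

Where does the transition state lie? The transition state comes at 31% of the stretch of the path in which the bonds change.

How high does it stand? We find a barrier of 10.5 kcal/mol at B3LYP-D3(BJ)/def2-SVP in the gas phase, in electronic energy, above the complex of the two partners. Beside it stands a barrier of 11.4 kcal/mol at ωB97M-V/def2-TZVP//B3LYP-D3(BJ)/def2-SVP in the gas phase, in electronic energy, above the complex of the two partners.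

How far have the forming bonds come in bond order at the transition state? At the transition state the two forming bonds stand, on average, at 23% of their change in bond order; under 40% counts as early and over 60% as late, so it is early; the per cent of the stretch measures something else, the place on the way. Along the path the bonds change in one stage.

We return to C5-C10 and C6-C1: at 50% of the stretch of the path in which the bonds change, the electronic energy at B3LYP-D3(BJ)/def2-SVP in the gas phase is 3.6 kcal/mol above the complex of the two partners, with C5-C10 at 2.35 Å (bond order 0.39), C6-C1 at 1.93 Å (0.66). The point at 50% of that stretch is not the path's end: its energy stands 59.9 kcal/mol above the minimum at the product end of the path. The step carries a reaction energy of -56.3 kcal/mol at B3LYP-D3(BJ)/def2-SVP in the gas phase, in electronic energy, between the minima at the two ends of the path.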